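`COc1ccc(/[CH:9]=[N+:5](/C)[O-:7])cc1.FC(F)(F)[C:2]#[CH:8]`

Two bonds form in this reaction: C9-C8 and O7-C2. No bond breaks outright, and no atom leaves. The C9-N5 double bond drops to a single bond, and the triple bond C8-C2 drops to a double bond.

One molecule is the nitrone `COc1ccc(/[CH:9]=[N+:5](/C)[O-:7])cc1`. Its reacting part is a chain of three atoms: C9, N5 and O7. N5 carries a formal positive charge and O7 a formal negative charge. N5 also carries a methyl group. C9 carries one hydrogen and a benzene ring, and that ring has a methoxy group at the para position, opposite the point where C9 is attached.

The other molecule is the alkyne `[CH:8]#[C:2]C(F)(F)F`. Its two reacting atoms are the ends of the triple bond: C8 carries a hydrogen, and C2 carries a trifluoromethyl group.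

The product is `COc1ccc([C@@H:9]2[CH:8]=[C:2](C(F)(F)F)[O:7][N:5]2C)cc1`. It holds a five-membered ring of three carbons, one nitrogen and one oxygen. Going round that ring, the atoms run O7, C2, C8, C9, N5 and back to O7. The ring's one double bond lies between C2 and C8. The formal charges are gone. Every group stays on the atom that carried it at the start: the trifluoromethyl group on C2, next to the ring oxygen; the hydrogen on C8; the methyl group on N5; the hydrogen and the methoxy-bearing benzene ring on C9. C9 is now a saturated ring carbon with four different groups around it, and so a stereocentre.

This reaction's class has a card, which rests on 34 reactions of our own computing; each is, as drawn, a 1,3-dipolar cycloaddition of a nitrone to an alkyne, and has a path that joins its two ends; all of them are computed here along the path that bonds the substituted carbon of the alkyne to the oxygen end of the dipole, and vary in the group on the nitrone's carbon and in the group on the triple bond. The level is ωB97M-V/def2-TZVP//B3LYP-D3(BJ)/def2-SVP in the gas phase, the energies are electronic, and a barrier counts from the separated molecules. From 8.3 kcal/mol to 14.9 kcal/mol run the middle eight tenths of the card's barriers; the median of all is 10.7 kcal/mol. The card's test on itself: each member is left out in turn and given the median of the others; the mean absolute error is 1.8 kcal/mol, and 65% of the estimates lie within two kcal/mol. The card's estimate for this reaction, made without it, comes to 10.7 kcal/mol. The barrier from the calculation itself is 10.7 kcal/mol. That lies inside the span of the card's middle eight tenths. The estimate came out exactly right, to the tenth; the card's mean error is 1.8 kcal/mol. At the saddle point, C9-C8: between 2.05 Å and 2.23 Å in eight of ten of the card's reactions, 2.17 Å by the card's estimate, 2.22 Å in the calculation; O7-C2: between 2.03 Å and 2.27 Å in eight of ten of the card's reactions, 2.11 Å by the card's estimate, 2.02 Å in the calculation. The saddle point is early, judged by how far the bond changes have come.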